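I start from the drawing: `CCC(=O)c1cccc[c:1]1[O:6][C:7](SC)=[S:9]>>CCC(=O)c1cccc[c:1]1[S:9][C:7](SC)=[O:6]`. C1 is a ring carbon and carries O6. The ring carbon next to C1 carries a propanoyl group. O6 links the ring to C7. C7 carries a double bond to S9 and a methylthio group as well. On the right-hand side, S9 sits on C1, and O6 is the double-bonded atom on C7.

The step drawn here, read from left to right, is a 1,3 shift of an aryl group from oxygen to sulfur in O-aryl thiono compounds.

Now the bookkeeping. C1-S9 forms. C1-O6 breaks. O6-C7 rises to a double bond. C7-S9 drops to a single bond. I have four questions. Does the path stop at an intermediate on the way? How long are the two bonds at C1 at the saddle point? Where does the charge go? How high is the climb? I take them in turn.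

Does anything stop on the way? The path runs in one stage. The saddle point has a single imaginary frequency of 561i cm-1. What moves in that mode? Of the stretching of the two forming and breaking bonds in the imaginary mode, C1-O6 makes up 76%.

Now the geometry at C1. The saddle point shows 2.24 Å for C1-S9 and 1.82 Å for C1-O6 at the transition state. Against that I set a C1-O6 distance of 1.38 Å at the reactant end of the path and a C1-S9 distance of 1.79 Å at the product end of the path.

How far has each bond come? I need a convention here. The charges are IAO charges and the bond orders are of Wiberg's kind, in the IAO basis, at B3LYP-D3(BJ)/def2-SVP. At C1, I read a bond order of 0.58 for C1-S9 at the transition state and a bond order of 0.47 for C1-O6. C1-S9 has made 57% of its change in bond order. C1-O6 has made 52% of its change in bond order. The calculation also assigns a synchronicity of 0.95 at the transition state. Around C7, I find a bond order of 1.41 for O6-C7 at the transition state and a bond order of 1.31 for C7-S9. Where does that place the saddle point between the two ends? The transition state is central.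

Next, the charge. Which atom gives up electrons on its way to C1? S9 has a charge of -0.18 e on S9 at the reactant end of the path and then a charge of 0.00 e on S9 at the transition state. Which atom takes them up? O6 has a charge of -0.28 e on O6 at the reactant end of the path and then a charge of -0.35 e on O6 at the transition state. I check C1 too. It has a charge of 0.22 e on C1 at the reactant end of the path and then a charge of 0.17 e on C1 at the transition state.

Now I turn to the energy. Energies are given in electronic energy at ωB97M-V/def2-TZVP//B3LYP-D3(BJ)/def2-SVP in the gas phase and a barrier is counted from the minimum at the reactant end of the path, unless something else is named. How high is the climb? The calculation puts the step at a 40.1 kcal/mol barrier in electronic energy above the minimum at the reactant end of the path at ωB97M-V/def2-TZVP//B3LYP-D3(BJ)/def2-SVP in the gas phase. Where does the step end? It closes with a reaction energy that comes to -11.0 kcal/mol in electronic energy between the minima at the two ends of the path at ωB97M-V/def2-TZVP//B3LYP-D3(BJ)/def2-SVP in the gas phase.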